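`[CH:4]#[N+:2][CH2-:7].CCC[C:3]#[N:1]>>CCC[C:3]1=[N:1][CH2:7][N:2]=[CH:4]1`

`CC[C:4]#[N+:2][CH2-:7].CCC[C:3]#[N:1]>>CCC[C:3]1=[N:1][CH2:7][N:2]=[C:4]1CC`

Taken from left to right as drawn, the one reaction is a 1,3-dipolar cycloaddition of a nitrile ylide to a cyano group and so is the other.

One group separates the two reactions: C4 bears a hydrogen atom in the hydrogen member and an ethyl group in the ethyl member. In each member the left-hand side holds two molecules. One is the nitrile ylide, built on C4, N2 and C7: C4 is triply bonded to N2, N2 carries a formal positive charge, and C7 is a methylene end with a formal negative charge. The other molecule is the same in both members, a nitrile whose cyano group, C3 and N1, ends a propyl chain. The right-hand side is one neutral molecule with a five-membered ring, running C3, N1, C7, N2, C4 and back to C3. Two bonds are new there: C4-C3 and C7-N1. No bond is gone, and no formal charge remains. C3-N1 drops to a double bond, and the triple bond of the ylide also appears as a double bond, now in the ring. The changed group stands directly on an atom whose bonds change: on the left-hand side on C4, the ylide carbon at the end of the triple bond, and on the right-hand side on C4 again, the ring carbon bonded to C3 and doubly bonded to N2.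

A difference of 1.0 kcal/mol or less is too close to call; above that, the lower reaction energy is the more negative or less positive one; a reaction energy is, for both members, the difference between the separate, relaxed molecules of the two sides, left-hand side subtracted from right-hand side; what is compared throughout is the reaction energy at B3LYP-D3(BJ)/def2-SVP in the gas phase; the four numbers rest on the structures optimised at B3LYP-D3(BJ)/def2-SVP, on which the harmonic frequencies are computed at the same level; each free energy is that of ideal gases at 1 atm and 298.15 K; a product that is one molecule has less free motion than the two reactants had, and only the free energy counts that loss of entropy.

The hydrogen member's reaction energy in electronic energy amounts to -59.9 kcal/mol, the ethyl member's to -61.7 kcal/mol, so that the ethyl member lies 1.8 kcal/mol lower.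

The reaction energies in free energy are -41.6 kcal/mol (the hydrogen member) and -43.0 kcal/mol (the ethyl member); the two differ by 1.4 kcal/mol, with the ethyl member the lower.

The ethyl member's reaction energy less the hydrogen member's equals the energy of an exchange on paper, in which the ethyl member's reaction runs forwards and the hydrogen member's backwards.

From electronic energy to free energy, +18.3 kcal/mol is the shift of the hydrogen member's reaction energy and +18.7 kcal/mol that of the ethyl member's; the difference between the two changes by 0.4 kcal/mol, from -1.8 kcal/mol to -1.4 kcal/mol.

In this class, where 38 pairs of 30 reactions are counted, 0.7 kcal/mol is the median size of a difference's change, 18.7 kcal/mol that of a reaction energy's shift; in eight pairs out of ten the change is 1.4 kcal/mol or less; for the 27 pairs that can be ranked in electronic energy, the ranking in free energy is the same in 24, reversed in 1 and too close to call in 2; that count includes this pair.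

On a further pair from this class, estimate the difference in free energy by the one in electronic energy; eight times out of ten the two lie within 1.4 kcal/mol; the ranking is kept in 24 of 27 ranked pairs; the 0.7 kcal/mol of a difference compares with 18.7 kcal/mol for a reaction energy on its own: at least double; the counts compare one setting with the other and give no verdict on the harmonic treatment.

Carried over unchanged, this pair's difference would be off by 0.4 kcal/mol, within the 1.4 kcal/mol allowed; and the ethyl member keeps the lower reaction energy from electronic energy to free energy.

How often such an estimate holds was counted on some computed cases of the class; for further cases it may hold less often.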